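`C[Si](C)(C)[C-:6]([CH:9]=[CH2:2])[N+:8](C)=[CH2:5]>>C[Si](C)(C)[C:6]1=[CH:9][CH2:2][CH2:5][N:8]1C`

`COc1ccc([C-:6]([CH:9]=[CH2:2])[N+:8](C)=[CH2:5])cc1>>COc1ccc([C:6]2=[CH:9][CH2:2][CH2:5][N:8]2C)cc1`

Read from left to right, both reactions drawn here are of one class: each is a 1,5-electrocyclisation of a C-vinyl azomethine ylide.

In both reactions the same chain of five atoms reacts. It starts at the methylene end C5, doubly bonded to N8, which carries a methyl group and a formal positive charge. It continues through C6, which carries a formal negative charge, and ends in the vinyl carbons C9 and C2, joined by a double bond. The two ends of the chain join: C5-C2 forms, and no bond breaks. In the same step N8-C5 drops to a single bond, C9-C2 drops to a single bond, and C6-C9 rises to a double bond. One group differs. The trimethylsilyl member has a trimethylsilyl group on C6, attached through silicon, and the 4-methoxyphenyl member has a 4-methoxyphenyl group on C6, attached through the ring carbon para to the methoxy group. C6 lies two bonds from C5 and two from C2, so the group stands off the new bond, on one end of the bond that becomes double. Each product is a neutral cyclic enamine with a five-membered ring. That ring runs from N8 through C5, C2 and C9 to C6, with the methyl group still on N8 and the varied group still on C6.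

Both kinds of energy are computed on one set of geometries, optimised at B3LYP-D3(BJ)/def2-SVP, with the harmonic frequencies from there; the numbers compared are barriers at B3LYP-D3(BJ)/def2-SVP in the gas phase; a barrier means, for both members, the height above the reactant at its lowest located minimum; at 1.0 kcal/mol or less a gap counts as too close to call; the zero-point-corrected energy is the electronic energy plus the zero-point energy of the harmonic vibrations. The trimethylsilyl member's barrier stands at 9.2 kcal/mol and the 4-methoxyphenyl member's at 10.5 kcal/mol in electronic energy; the gap is 1.3 kcal/mol, and the lower barrier is the trimethylsilyl member's. The trimethylsilyl member comes to a barrier of 8.4 kcal/mol in the zero-point-corrected energy, the 4-methoxyphenyl member to one of 10.3 kcal/mol, a gap of 1.9 kcal/mol with the trimethylsilyl member as the lower. From electronic energy to the zero-point-corrected energy the trimethylsilyl member's barrier moves by -0.8 kcal/mol and the 4-methoxyphenyl member's by -0.2 kcal/mol: the gap (the 4-methoxyphenyl member's barrier less the trimethylsilyl member's) goes from +1.3 kcal/mol to +1.9 kcal/mol and so moves by 0.6 kcal/mol. With 123 pairs of 79 reactions of this class counted, a barrier's move has a median size of 0.2 kcal/mol, a gap's move one of 0.1 kcal/mol, and eight of ten gaps move by no more than 0.3 kcal/mol; among the 61 pairs with a called gap in electronic energy the order is the same in the zero-point-corrected energy for 61, the other way round for none and too close to call for none; this pair is one of those counted. Where a further pair of the class comes in, take the gap in electronic energy as the estimate of the gap in the zero-point-corrected energy, usually to within 0.3 kcal/mol; against a gap's 0.1 kcal/mol, a barrier's own median move is 0.2 kcal/mol: twice as much or more; these numbers leave aside how near the harmonic treatment comes to the truth. This pair's gap moves by 0.6 kcal/mol, beyond the allowance of 0.3 kcal/mol; the order of the two holds, with the trimethylsilyl member the lower in electronic energy as in the zero-point-corrected energy.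

How often such an estimate holds was counted on some computed cases of the class; for further cases it may hold less often.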